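`C[SiH:4](C)[C:7](c1cccc([N+](=O)[O-])c1)=[O:2]`

The bonds to make and break, Si4-O2 and Si4-C7, are those of `C[SiH:4](C)[C:7](c1cccc([N+](=O)[O-])c1)=[O:2]>>C[SiH:4](C)[O:2][C:7]c1cccc([N+](=O)[O-])c1`. The step drawn here, read from left to right, is a 1,2-shift of silicon from carbon to oxygen in an acylsilane. The reactant `C[SiH:4](C)[C:7](=[O:2])c1cccc([N+](=O)[O-])c1` has a carbonyl group, C7 double-bonded to O2, and that carbonyl carbon carries two substituents: a silyl group through Si4 and a benzene ring. Si4 bears two methyl groups and one hydrogen, and it has no bond to oxygen in the reactant. The ring holds a nitro group meta to the ring carbon that bears C7; the nitrogen of that group carries a formal positive charge and one of its oxygens a formal negative charge, and the molecule as a whole is neutral. On the way to the product `C[SiH:4](C)[O:2][C:7]c1cccc([N+](=O)[O-])c1`, the new bond Si4-O2 forms, Si4-C7 breaks, and C7-O2 drops to a single bond. O2 stands between Si4 and C7 in the product. C7 is drawn there with two bonds, one to O2 and one to its ring carbon, and with no hydrogen: it is a carbene carbon. Barriers are told in electronic energy, at B3LYP-D3(BJ)/def2-SVP; the structures are the gas-phase ones throughout, and a solvent model is laid on them in single-point calculations; as its zero a barrier has the reactant at its lowest located minimum. In the gas phase this step's barrier is 37.3 kcal/mol; in a conductor-like polarizable continuum model of toluene it is 37.8 kcal/mol, and the shift is +0.5 kcal/mol. Looking at all 105 counted steps of this class, the shifts centre on a median of +0.5 kcal/mol, with eight of ten inside +0.1 kcal/mol to +0.9 kcal/mol; this step, itself counted, lies within that span. Should a further step of the class come up, the estimate of the barrier in the conductor-like model of toluene is the value in the gas phase plus 0.5 kcal/mol; the margin that goes with the estimate is 0.4 kcal/mol (so far does the span reach from its median); the margin tells how well the one medium's barrier can stand in for the other's, nothing on the continuum model's accuracy; more than half of the median shift is margin here (0.4 kcal/mol of 0.5 kcal/mol): the direction carries to a further step, the size much less so. Put to this step, the rule gives 37.3 kcal/mol plus 0.5 kcal/mol, or 37.8 kcal/mol: to the tenth the barrier computed in the conductor-like model of toluene; without the 0.5 kcal/mol of the rule the gap is 0.5 kcal/mol. With the geometries unchanged, a better level, ωB97M-V/def2-TZVP, gives this step a gas-phase barrier of 30.3 kcal/mol.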